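Note to self on this step. The forecaster could see the two structures, the bonds that change, the level and the medium, and it could see no number from the calculation. Here is the reaction as drawn: `C=C/[C:3](C(=O)OCC)=[CH:9]\[CH:5]=[CH:7]/[CH3:8]>>C=C[C@@H:3](C(=O)OCC)/[CH:9]=[CH:5]\[CH:7]=[CH2:8]`

Reading the drawing first. H8 starts on the methyl carbon C8 at one end of the chain C3, C9, C5, C7, C8. It ends on C3 at the other end of that chain, and C3 then carries the ester group, the vinyl group, the former H8 and the rest of the chain. So H8-C3 forms and H8-C8 breaks. In the drawing, C8-C7 and C5-C9 rise to double bonds, while C7-C5 and C9-C3 drop to single bonds.

As drawn, from left to right, this step is a [1,5]-sigmatropic hydrogen shift.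

The forecaster reasoned that the barrier would depend on how well the cyclic array of orbitals could be assembled and how tightly the hydrogen would be held. The ester and vinyl groups on C3 should ease the shift somewhat by delocalizing what develops at the receiving carbon, while the plain methyl end should give no such help. The forecaster pictured the hydrogen roughly equidistant from the two carbons. With C3 as the more substituted end, it expected the forming bond to C3 to be slightly longer than the breaking bond to C8. The forecaster concluded that the transition state should be central.

Now the height of the step. Unless the sentence names something else, read every energy as electronic energy at ωB97M-V/def2-TZVP on geometries from B3LYP-D3(BJ)/def2-SVP in the gas phase and every barrier as measured from the reactant at its lowest located minimum. Start with the medium, acetonitrile side: at B3LYP-D3(BJ)/def2-SVP, in electronic energy, the SMD (solvation model based on density) continuum model of acetonitrile in place of the gas phase moves the barrier, counted from the reactant at its lowest located minimum, by 0.6 kcal/mol: the two values count as about the same. On the toluene side, at B3LYP-D3(BJ)/def2-SVP, in electronic energy, the SMD (solvation model based on density) continuum model of toluene in place of the gas phase moves the barrier, counted from the reactant at its lowest located minimum, by 0.3 kcal/mol: the two values count as about the same. Then the functionals and basis sets, with the gas phase as the common ground. Keeping the structures of the saddle point and of the minima on both sides as B3LYP-D3(BJ)/def2-SVP gave them, the barrier in electronic energy above the reactant at its lowest located minimum in the gas phase is 39.7 kcal/mol at B3LYP-D3(BJ)/def2-SVP, 43.8 kcal/mol at B3LYP/6-31G(d), 40.9 kcal/mol at B3LYP-D3(BJ)/6-31G(d), 40.0 kcal/mol at M06-2X/6-311+G(d,p) and 40.1 kcal/mol at ωB97M-V/def2-TZVP. The blind forecast of 35.0 kcal/mol for the barrier in electronic energy above the reactant at its lowest located minimum at ωB97M-V/def2-TZVP//B3LYP-D3(BJ)/def2-SVP in the gas phase turned out 5.1 kcal/mol too low.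

Next, the energy balance of the whole step, where the calculation has a reaction energy that comes to 5.4 kcal/mol between the reactant and the product, each at its lowest located minimum, in electronic energy at ωB97M-V/def2-TZVP//B3LYP-D3(BJ)/def2-SVP in the gas phase.

Then the hydrogen between its two carbons. The path starts from an H8-C8 distance of 1.10 Å at the reactant end of the path. The saddle point has an H8-C8 distance of 1.44 Å at the transition state. The forecast of 1.40 Å for H8-C8 turned out 0.04 Å too short, which counts as a hit. On the receiving side, the optimised saddle point has an H8-C3 distance of 1.46 Å. The forecast of 1.45 Å for H8-C3 turned out 0.01 Å too short, which counts as a hit. The path finishes with an H8-C3 distance of 1.11 Å at the product end of the path. H8-C3 at the transition state, 1.46 Å, and H8-C8, 1.44 Å, are about the same.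

Now the electronic side of the saddle point. Charges are IAO charges and bond orders are Wiberg bond orders in the IAO basis, at B3LYP-D3(BJ)/def2-SVP. The hydrogen's two bonds appear as H8-C3 with a bond order of 0.43 at the transition state and H8-C8 with a bond order of 0.45. The chain has C8-C7 with a bond order of 1.46 and C5-C9 with a bond order of 1.58. It also has C7-C5 with a bond order of 1.34 and C9-C3 with a bond order of 1.22.

What about the course of the path? Along the path the bonds change in one stage. Along the path H8-C8 and H8-C3 change together.

Last question: how far have the two bonds come? H8-C3 has made 48% of its change in bond order at the transition state. H8-C8 has made 54% of its change in bond order. The two forming and breaking bonds have made 51% of their change in bond order on average. The blind forecast that the transition state would be central holds: the transition state is central.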